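`O=C[C:2]#[C:6][CH2:4][O:9][CH:1]=[CH2:8]`

The bond to make is C8-C2 and the bond to break is O9-C4, and the reaction as drawn is `O=C[C:2]#[C:6][CH2:4][O:9][CH:1]=[CH2:8]>>O=C[C:2]([CH2:8][CH:1]=[O:9])=[C:6]=[CH2:4]`. As drawn, from left to right, this step is a propargyl Claisen-type [3,3]-sigmatropic rearrangement to an allene. Take the starting material, `[CH2:8]=[CH:1][O:9][CH2:4][C:6]#[C:2]C=O`, from its vinyl end. C8 is a terminal methylene carbon, double-bonded to C1. C1 carries one hydrogen and is attached to the ether oxygen O9. On its other side O9 is attached to C4, a methylene carbon, and C4 is attached to the alkyne carbon C6. C6 is triple-bonded to C2, and C2 carries a formyl group. So this is a vinyl propargyl ether with an aldehyde at the other end of its alkyne.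

Now the product, `[CH2:4]=[C:6]=[C:2](C=O)[CH2:8][CH:1]=[O:9]`. C2 keeps its formyl group, is now attached to C8, and is double-bonded to C6. C2, C6 and C4 make up the allene, with C6 at its centre and C4 as its terminal methylene end. C8 has become a methylene carbon between C2 and C1, and O9 ends up as the oxygen of a second aldehyde, on C1. The product therefore carries two aldehyde groups, one directly on the allene and one a carbon away from it.

The bookkeeping takes four other bonds. C1-O9 rises to a double bond and C8-C1 drops to a single bond. C4-C6 rises to a double bond and C6-C2 drops to a double bond.

Neither drawn molecule contains a ring. The chain from C8 to C2 runs through C1, O9, C4 and C6, and C8-C2 forms between its two ends. At the saddle point the reacting atoms form a ring of six atoms.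

As for what sits on those atoms, the formyl group on C2 is the one group present, and C8 bonds to the carbon that bears it. C6 and O9 carry nothing beyond their chain neighbours. C4 and C8 carry two hydrogens each, and C1 carries one. The carbon and oxygen of the formyl group stay as drawn on both sides.

At B3LYP-D3(BJ)/def2-SVP in the gas phase: electronic energies, counted from the minimum at the reactant end of the path; a bond's progress is the share made of its change in Wiberg bond order between the path's two ends. The barrier comes to 21.9 kcal/mol, the reaction energy to -28.8 kcal/mol. At the saddle point C8-C2 measures 2.01 Å (bond order 0.42) and O9-C4 measures 1.52 Å (bond order 0.80). There the two forming and breaking bonds have come 29% of their way on the mean; in its class, 120 steps computed alike, the median is 38% and eight of ten lie between 32% and 41%: this step lies under the lower end of that span. Cut in two at their median reaction energy, -24.9 kcal/mol, these steps part so: the more downhill half has its saddle points at a median of 37%, the other half at 40%: in this class the bonds have come less far at the saddle points of the more downhill steps; this step is of the more downhill half. Beside two other classes computed alike, from the most downhill on, each with its median reaction energy and the median of how far the bonds have come at its saddle points: a 1,3-dipolar cycloaddition of a nitrile ylide to an alkyne, 46 steps: -91.5 kcal/mol, 16%; this step's class, 120 steps: -24.9 kcal/mol, 38%; an azide-tetrazole ring closure, 382 steps: +0.9 kcal/mol, 36%. At the more reliable ωB97M-V/def2-TZVP the median reaction energy for the azide-tetrazole ring closure would be about -5 kcal/mol in place of +0.9 kcal/mol, so over half of the steps counted for it are downhill, not uphill.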